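In `C=[C:4](O[C:9](N)=[O:7])[C:5](C)=O` the alkene carbon C4 bears three things: a terminal methylene group, the acetyl carbon C5, and an oxygen that links it to the carbamate carbon C9. C9 carries an amino group and the carbonyl oxygen O7. C5 carries a methyl group and a carbonyl oxygen of its own. The product `C=[C:4]1O[C:9]1(N)[O:7][C:5](C)=O` keeps the methylene group on C4 and the bridging oxygen, but the acetyl group now sits on O7.

Reading one structure against the other gives the bond changes. C4-C5 breaks, and C5-O7 forms, which moves the acetyl group from carbon to oxygen. C9-C4 forms, and with the bridging oxygen already joining these two carbons, a three-membered ring closes in the product. C9-O7 drops to a single bond. At the saddle point the reacting atoms C4, C5, O7 and C9 form a ring of four atoms.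

The saddle point and the minima on both sides of it were optimised at B3LYP-D3(BJ)/def2-SVP in the gas phase; the other levels enter as single points on those geometries. How high is the barrier of this acetyl shift, and how does the number depend on the level at which it is evaluated? A convention comes before any energy: unless something else is named, an energy here is an electronic energy at B3LYP-D3(BJ)/def2-SVP in the gas phase, and a barrier is counted from the minimum at the reactant end of the path.

The shifts come ahead of the barriers themselves. For the dispersion correction, at B3LYP-D3(BJ)/def2-SVP, in electronic energy, the D3(BJ) dispersion term moves the barrier, counted from the minimum at the reactant end of the path, by 0.0 kcal/mol, which counts as about the same. Next comes a change of both functional and basis set: going from B3LYP-D3(BJ)/def2-SVP to M06-2X/def2-TZVP//B3LYP-D3(BJ)/def2-SVP, in electronic energy in the gas phase, moves the barrier, counted from the minimum at the reactant end of the path, by 0.6 kcal/mol, which counts as about the same. For the remaining level, going from B3LYP-D3(BJ)/def2-SVP to ωB97M-V/def2-TZVP//B3LYP-D3(BJ)/def2-SVP, in electronic energy in the gas phase, lowers the barrier, counted from the minimum at the reactant end of the path, by 1.2 kcal/mol.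

The barriers are taken in the same order of levels. The acetyl migration has an 84.3 kcal/mol barrier in electronic energy above the minimum at the reactant end of the path at B3LYP-D3(BJ)/def2-SVP in the gas phase. With the dispersion term left out, the calculation gives an 84.3 kcal/mol barrier in electronic energy above the minimum at the reactant end of the path at B3LYP/def2-SVP//B3LYP-D3(BJ)/def2-SVP in the gas phase. The first single point with the other basis set yields an 83.7 kcal/mol barrier in electronic energy above the minimum at the reactant end of the path at M06-2X/def2-TZVP//B3LYP-D3(BJ)/def2-SVP in the gas phase. The second yields an 83.1 kcal/mol barrier in electronic energy above the minimum at the reactant end of the path at ωB97M-V/def2-TZVP//B3LYP-D3(BJ)/def2-SVP in the gas phase.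

What separates the two minima in energy? The step from `C=C(OC(N)=O)C(C)=O` to `C=C1OC1(N)OC(C)=O` comes with a 40.8 kcal/mol reaction energy in electronic energy between the minima at the two ends of the path at B3LYP-D3(BJ)/def2-SVP in the gas phase. The computed value with the dispersion term left out is a 39.6 kcal/mol reaction energy in electronic energy between the minima at the two ends of the path at B3LYP/def2-SVP//B3LYP-D3(BJ)/def2-SVP in the gas phase. The next level in the series returns a 35.9 kcal/mol reaction energy in electronic energy between the minima at the two ends of the path at M06-2X/def2-TZVP//B3LYP-D3(BJ)/def2-SVP in the gas phase. The series ends with a 36.8 kcal/mol reaction energy in electronic energy between the minima at the two ends of the path at ωB97M-V/def2-TZVP//B3LYP-D3(BJ)/def2-SVP in the gas phase.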